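Drawn as `c1ccc([NH2+:1][BH3-:9])cc1.C[CH:4]=[O:6]>>c1ccc([NH:1][BH2:9])cc1.C[CH2:4][OH:6]`, the step has two bonds to make, H1-O6 and H9-C4, and two to break, H1-N1 and B9-H9. The step drawn here, read from left to right, is a transfer of two hydrogens from an amine borane to a carbonyl group.

Which molecule gives up the hydrogens? The amine borane `[BH3-:9][NH2+:1]c1ccccc1` has a phenyl ring on N1, and N1 also carries H1 and one further hydrogen. B9 is bonded to N1 and carries H9 and two further hydrogens. N1 bears a formal positive charge and B9 a formal negative charge.

Which molecule receives them? Acetaldehyde `C[CH:4]=[O:6]` has a methyl group and one hydrogen on C4, and C4 is doubly bonded to O6. C4-O6 drops to a single bond.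

What stands on the right-hand side? Ethanol `C[CH2:4][OH:6]` has the former H1 on O6, and C4 now carries the former H9 beside its methyl group and its original hydrogen. In `[BH2:9][NH:1]c1ccccc1`, N1 keeps the phenyl ring and one hydrogen, B9 keeps two hydrogens, and neither atom bears a formal charge.

Every structure stays as optimised in the gas phase; a solvent model changes the energy alone; the level is B3LYP-D3(BJ)/def2-SVP throughout, and the kind of energy is electronic; barriers are heights above the separated molecules. This step has a barrier of 6.9 kcal/mol in a conductor-like polarizable continuum model of acetonitrile and one of 8.1 kcal/mol in the SMD (solvation model based on density) continuum model of acetonitrile, a shift of +1.2 kcal/mol with the change of model. Among the steps counted for the class, 292 in all, the shifts centre on a median of +1.4 kcal/mol, with eight of ten inside +1.1 kcal/mol to +1.6 kcal/mol; this step belongs to those counted and lies within that span. For a further step that belongs to this class, the class's rule gives that step's barrier in the SMD model of acetonitrile as the one in the conductor-like model of acetonitrile plus 1.4 kcal/mol, in most cases within 0.3 kcal/mol, the farthest that the span runs from its median; what the margin covers is the shift's spread among the counted steps, not a model's error. Worked through for this step, 6.9 kcal/mol plus 1.4 kcal/mol equals 8.3 kcal/mol; the barrier computed in the SMD model of acetonitrile is 8.1 kcal/mol; the gap, 0.2 kcal/mol, lies inside the margin; the barrier in the conductor-like model of acetonitrile, left as it is, lies 1.2 kcal/mol from the value computed in the SMD model of acetonitrile.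

How often such an estimate holds was counted on some computed cases of the class; for further cases it may hold less often.

On the same geometries the more reliable ωB97M-V/def2-TZVP puts this step's gas-phase barrier 7.3 kcal/mol higher than B3LYP-D3(BJ)/def2-SVP does.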